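Notes to self: the bonds to break and the bond orders to change, read off this drawing: `N#C[C:3]1=[C:10](C#N)[C@@:1]2(c3ccccc3Cl)[CH:5]=[CH:4][C@@H:11]1[CH2:6][CH2:8]2>>N#C[c:3]1[c:10](C#N)[c:1](-c2ccccc2Cl)[cH:5][cH:4][cH:11]1.[CH2:6]=[CH2:8]`.

The step drawn here, read from left to right, is a retro-Diels-Alder loss of an alkene from a bicyclooctadiene to an arene.

C1-C8 and C11-C6 are the two bonds that break. Nothing forms between atoms that start out unbonded; every other change is one of order between atoms already joined.

In the reactant, C1 and C11 are the bridgeheads, and three two-carbon bridges link them. One bridge is C10-C3, drawn double, with a cyano group on each carbon; C10 is bonded to C1 and C3 to C11. Another bridge is C5-C4, also drawn double, with one hydrogen on each carbon; C5 is bonded to C1 and C4 to C11. The remaining bridge is C8-C6, two methylene carbons, with C8 on C1 and C6 on C11. C1 carries the ortho-chlorophenyl ring and no hydrogen, while C11 carries one hydrogen.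

C6-C8 rises to a double bond, and these two carbons leave as ethene. C1-C10, C1-C5, C3-C11 and C11-C4, all drawn single in the reactant, gain double-bond character. C10-C3 and C4-C5 go down in bond order, to ring bonds of the arene.

New in the other product is a benzene ring made of C1, C10, C3, C11, C4 and C5. C1 now bears the chlorophenyl ring as its one substituent, C10 and C3 keep their cyano groups on neighbouring ring positions, and C11, C4 and C5 each bear one hydrogen.

In this class one molecule passes through the saddle point; level, geometries and harmonic frequencies: B3LYP-D3(BJ)/def2-SVP, gas phase; both barriers count from the reactant at its lowest located minimum.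

The energy that vibrations keep at absolute zero, the zero-point energy, differs between starting point and saddle point: that difference is added.

30.0 kcal/mol in electronic energy, 27.2 kcal/mol with zero-point energy: a correction of -2.8 kcal/mol.

Four in five of 113 counted reactions of the class show a correction from -3.0 kcal/mol to -2.5 kcal/mol, median -2.7 kcal/mol.

Taking 2.7 kcal/mol off the electronic barrier of each of these reactions gave the one with zero-point energy to within 0.3 kcal/mol in at least four cases in five: the margin to keep.

Here: 30.0 kcal/mol less 2.7 kcal/mol leaves 27.3 kcal/mol, against 27.2 kcal/mol computed: 0.1 kcal/mol apart, inside the margin.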